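The bonds to make in `CC(=O)O[C:7]([CH:6]=[CH2:9])=[CH2:5].FC[CH:4]=[O:8]>>CC(=O)O[C:7]1=[CH:6][CH2:9][O:8][C@@H:4](CF)[CH2:5]1` are C5-C4 and C9-O8. Nothing breaks outright, but C5-C7, C6-C9 and C4-O8 each drop to a single bond in the same step, and C7-C6 rises to a double bond. On the left, `[CH2:9]=[CH:6][C:7](=[CH2:5])OC(C)=O` carries its ester group on C7 through oxygen, and C5 and C9 are its two methylene ends. Its partner `[O:8]=[CH:4]CF` offers the aldehyde carbon C4 to C5 and the oxygen O8 to C9. Walk round the new connections and C4, C5, C7, C6, C9 and O8 close a six-membered ring in the product, with the ester group still on C7.

The step drawn here, read from left to right, is a hetero-Diels-Alder reaction of a diene with a heterodienophile.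

The saddle point and the minima on both sides were optimised at B3LYP-D3(BJ)/def2-SVP. At the saddle point the reacting atoms form a ring of six atoms, exo in shape. Any barrier quoted in a paper is a barrier at some level, and a synthetic chemist reading one has plain questions to ask. How high is this barrier at each level here? How far apart do these levels put it? And what does each say about the energy of the whole step?

First the convention: energies are given in electronic energy at B3LYP-D3(BJ)/def2-SVP in the gas phase and a barrier is counted from the separated molecules, unless something else is named.

Every other level here is a single point on those structures. With B3LYP-D3(BJ)/def2-SVP as the reference, M06-2X/6-311+G(d,p)//B3LYP-D3(BJ)/def2-SVP gives a barrier, counted from the separated molecules, that is 4.2 kcal/mol higher, in electronic energy in the gas phase. Then comes the second single point. With B3LYP-D3(BJ)/def2-SVP as the reference, M06-2X/def2-TZVP//B3LYP-D3(BJ)/def2-SVP gives a barrier, counted from the separated molecules, that is 5.3 kcal/mol higher, in electronic energy in the gas phase.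

Now the barriers themselves: with the saddle point and the minima on both sides kept as optimised at B3LYP-D3(BJ)/def2-SVP, the barrier in electronic energy above the separated molecules in the gas phase comes to 16.5 kcal/mol at B3LYP-D3(BJ)/def2-SVP, 20.7 kcal/mol at M06-2X/6-311+G(d,p) and 21.8 kcal/mol at M06-2X/def2-TZVP.

That leaves the two ends of the path, the separate starting molecules and the finished ring `CC(=O)OC1=CCO[C@@H](CF)C1`. Forming that ring carries a -31.2 kcal/mol reaction energy at B3LYP-D3(BJ)/def2-SVP in the gas phase, in electronic energy, between the separate, relaxed molecules of the two sides. Next comes a -33.0 kcal/mol reaction energy at M06-2X/6-311+G(d,p)//B3LYP-D3(BJ)/def2-SVP in the gas phase, in electronic energy, between the separate, relaxed molecules of the two sides. The third entry for the step is a -32.5 kcal/mol reaction energy at M06-2X/def2-TZVP//B3LYP-D3(BJ)/def2-SVP in the gas phase, in electronic energy, between the separate, relaxed molecules of the two sides.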